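Notes on the nitrone and alkyne fork. Start with what sits where. The nitrone `C/[N+:1]([O-:3])=[CH:9]/C1CC1` has a methyl group and the oxygen O3 on N1, which carries the formal positive charge, with the formal negative charge on O3. C9 is double-bonded to N1 and bears a cyclopropyl group and one hydrogen. The alkyne `FC(F)C[C:5]#[CH:8]` has one hydrogen on the terminal carbon C8. C5 is the substituted carbon and bears a difluoroethyl chain, with both fluorines on the outer carbon of that chain.

The nitrone reacts through C9 and O3, the alkyne through C5 and C8, and there are two ways to pair them. In the substituted carbon at carbon path, `C/[N+:1]([O-:3])=[CH:9]/C1CC1.FC(F)C[C:5]#[CH:8]>>C[N:1]1[O:3][CH:8]=[C:5](CC(F)F)[C@H:9]1C1CC1`, C9-C5 forms and O3-C8 forms, giving `CN1OC=C(CC(F)F)[C@H]1C1CC1`. In the substituted carbon at oxygen path, `C/[N+:1]([O-:3])=[CH:9]/C1CC1.FC(F)C[C:5]#[CH:8]>>C[N:1]1[O:3][C:5](CC(F)F)=[CH:8][C@@H:9]1C1CC1`, C9-C8 forms and O3-C5 forms, giving `C[N:1]1[O:3][C:5](CC(F)F)=[CH:8][C@@H:9]1C1CC1`. Each drawn product is a ring of five atoms holding N1, O3, C5, C8 and C9. In each one C9-N1 drops to a single bond and C5-C8 drops from a triple to a double bond. The cyclopropyl group stays on C9 and the chain stays on C5 either way, and each path makes one carbon-carbon bond and one carbon-oxygen bond.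

The forecaster reasoned that the fluorines sat too remote from the triple bond to turn the alkyne electron-poor. It reasoned that the main interaction would pair the empty orbital of the nitrone with the filled orbital of the alkyne. The forecaster argued that the empty orbital would be concentrated on C9 and that the filled one would be largest on C8. That match should put C9 onto C8 and leave O3 for C5. The forecaster reasoned that C9 with its cyclopropyl group would meet the chain on C5 awkwardly, and that the slender oxygen end would approach C5 comfortably. The forecaster judged that both effects would give the substituted carbon at oxygen path the lower barrier, and that the gap between the paths would be moderate.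

Turning to energies, unless something else is named, an energy here is an electronic energy at ωB97M-V/def2-TZVP on geometries from B3LYP-D3(BJ)/def2-SVP in the gas phase, and a barrier is counted from the separated molecules. On the two barriers: the blind forecast that the substituted carbon at oxygen path would have the lower barrier holds: the barrier in electronic energy above the separated molecules at ωB97M-V/def2-TZVP//B3LYP-D3(BJ)/def2-SVP in the gas phase on the substituted carbon at oxygen path, 10.4 kcal/mol, is lower than that on the substituted carbon at carbon path, 13.1 kcal/mol. The blind forecast of 2.5 kcal/mol for the gap by which the substituted carbon at oxygen path would lie below the other, both barriers taken in electronic energy above the separated molecules at ωB97M-V/def2-TZVP//B3LYP-D3(BJ)/def2-SVP in the gas phase, came out 0.2 kcal/mol too small, which counts as a hit. The barrier in electronic energy above the separated molecules at ωB97M-V/def2-TZVP//B3LYP-D3(BJ)/def2-SVP in the gas phase of the substituted carbon at oxygen path lies 2.7 kcal/mol below that of the substituted carbon at carbon path, and the substituted carbon at oxygen path is favoured over the substituted carbon at carbon path, of the paths computed.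

Now the saddle points, where the reacting atoms form a ring of five atoms. By bond order is meant the Wiberg bond order in the IAO basis, at B3LYP-D3(BJ)/def2-SVP. Going through them in turn, the calculation finds 2.23 Å for C9-C5 and 2.05 Å for O3-C8 at the transition state of the substituted carbon at carbon path, next to 2.15 Å for C9-C8 and 2.18 Å for O3-C5 at the transition state of the substituted carbon at oxygen path. On the balance between the forming bonds, at the transition state of the substituted carbon at carbon path, C9-C5 and O3-C8 are about equally far along. The synchronicity at the transition state of the substituted carbon at oxygen path, 0.86, is smaller than that at the transition state of the substituted carbon at carbon path, 0.98. As for progress, the mean share of their change in bond order that the two forming bonds have made at the transition state of the substituted carbon at carbon path, 32%, and that at the transition state of the substituted carbon at oxygen path, 31%, are about the same, and the transition state is early in both paths.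

For the two products, the reaction energy in electronic energy between the separate, relaxed molecules of the two sides at ωB97M-V/def2-TZVP//B3LYP-D3(BJ)/def2-SVP in the gas phase on the substituted carbon at oxygen path, -51.7 kcal/mol, is lower than that on the substituted carbon at carbon path, -50.3 kcal/mol. Reading the same two saddle points with the method that produced them, the barrier in electronic energy above the separated molecules at B3LYP-D3(BJ)/def2-SVP in the gas phase on the substituted carbon at oxygen path, 4.8 kcal/mol, is lower than that on the substituted carbon at carbon path, 7.7 kcal/mol.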